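`CC(=O)[C:6]#[N+:2][O-:8].CO/[CH:9]=[CH:5]/[N+](=O)[O-]`

Five atoms, one ring: this is where the bonds change. C6, N2 and O8 come from the nitrile oxide `CC(=O)[C:6]#[N+:2][O-:8]`, and C5 and C9 come from the alkene `CO/[CH:9]=[CH:5]/[N+](=O)[O-]`. Going round the ring, the order is C6, N2, O8, C5, C9, then back to C6.

First molecule. C6 is triple-bonded to N2. N2 carries the formal plus charge, and O8, bonded to N2 alone, carries the formal minus charge. The one substituent on this three-atom unit is an acetyl group, attached to C6 through its carbonyl carbon.

Second molecule. It is an (E) alkene, and each alkene carbon has one hydrogen and one substituent. C9 carries a methoxy group, attached through its oxygen. C5 carries a nitro group, attached through its nitrogen.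

Now the reaction. C6-C9 forms between the nitrile oxide's carbon and the methoxy-bearing carbon, and O8-C5 forms between the nitrile oxide's oxygen and the nitro-bearing carbon. In the same step, C6-N2 drops to a double bond and C9-C5 drops to a single bond. N2 and O8 stay joined, and neither carries a formal charge in the drawn product.

Product: `CO[C@H:9]1[C:6](C(C)=O)=[N:2][O:8][C@@H:5]1[N+](=O)[O-]`. Its five-membered ring has three carbons, one nitrogen and one oxygen, with the nitrogen and oxygen next to each other. Where everything ends up: C6 keeps the acetyl group, which stays outside the ring with its carbonyl intact. C9 keeps the methoxy group and its hydrogen, and its ring neighbours are C6 and C5. C5 keeps the nitro group and its hydrogen, and its ring neighbours are C9 and O8. C9 and C5 are both drawn as stereocentres.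

37 reactions that we have computed ourselves make up a card of this reaction's class: each, as drawn, a 1,3-dipolar cycloaddition of a nitrile oxide to an alkene, each with a path that joins its two ends; all of them pair a nitrile oxide with an (E)-1,2-disubstituted alkene, come from parent structures in which the group on the nitrile oxide's carbon and the (E) group on the beta carbon of the nitroalkene are varied, and have 13 to 16 non-hydrogen atoms in all. Energies are electronic energies at ωB97M-V/def2-TZVP//B3LYP-D3(BJ)/def2-SVP in the gas phase; a barrier counts from the separated molecules. The card's median barrier is 11.5 kcal/mol, and eight of ten of its barriers lie between 8.7 kcal/mol and 14.1 kcal/mol. As an estimate for a member left out, the median of the others has a mean absolute error of 1.8 kcal/mol; for 65% of the members it lies within two kcal/mol. Left out in its turn, this reaction is given 11.5 kcal/mol. Calculated, the barrier is 17.9 kcal/mol. That lies over the upper end of the span of the card's middle eight tenths. The estimate missed by 6.4 kcal/mol, too low; that is larger than the card's mean error of 1.8 kcal/mol. At the saddle point, C6-C9: between 2.10 Å and 2.23 Å in eight of ten of the card's reactions, 2.19 Å by the card's estimate, 2.03 Å in the calculation; O8-C5: between 2.22 Å and 2.42 Å in eight of ten of the card's reactions, 2.31 Å by the card's estimate, 2.29 Å in the calculation. As judged by how far its bonds have changed, the saddle point is early.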